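Here is the drawing, `CC[C:5]#[N+:2][N-:1]C.CC/[CH:3]=[CH:4]/C>>CC[C:5]1=[N:2][N:1](C)[C@@H:3](CC)[C@@H:4]1C`, and I read the groups first. An ethyl group sits on C5. A methyl group sits on N1. N2, between them, carries no group. On the other partner, C3 bears an ethyl group and C4 bears a methyl group.

As drawn, from left to right, this step is a 1,3-dipolar cycloaddition of a nitrile imine to an alkene.

Two bonds form, C5-C4 and N1-C3. C4-C3 drops to a single bond, and C5-N2 drops from a triple to a double bond. The ring in the product holds five atoms.

What height should the barrier have? The forecaster reasoned that the dipole was reactive and high in energy. It thought the alkene carried no activating group. It argued that substituents on both alkene carbons would encumber the approach. It judged nitrogen going to the ethyl-bearing carbon to be the less favoured arrangement. It expected a barrier somewhat above that of a terminal alkene.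

And the reaction energy? The forecaster reasoned that two pi bonds would become two sigma bonds. It argued that loss of the charge-separated dipole should release further energy. It expected a strongly exothermic step, with a small penalty from the alkyl groups.

Now I need a number. Energies are given in electronic energy at ωB97M-V/def2-TZVP//B3LYP-D3(BJ)/def2-SVP in the gas phase and a barrier is counted from the separated molecules, unless something else is named.

The saddle point comes out at a 7.3 kcal/mol barrier in electronic energy above the separated molecules at ωB97M-V/def2-TZVP//B3LYP-D3(BJ)/def2-SVP in the gas phase. The blind forecast of 13.0 kcal/mol for the barrier in electronic energy above the separated molecules at ωB97M-V/def2-TZVP//B3LYP-D3(BJ)/def2-SVP in the gas phase came out 5.7 kcal/mol too high.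

I commit to that value and change the kind of energy, one term at a time. Zero-point energy is the vibrational energy that a molecule keeps even at absolute zero. With that term in, I have an 8.2 kcal/mol barrier in electronic energy with zero-point energy above the separated molecules at ωB97M-V/def2-TZVP//B3LYP-D3(BJ)/def2-SVP in the gas phase. Enthalpy is next, and I write down a 7.8 kcal/mol barrier in enthalpy above the separated molecules at ωB97M-V/def2-TZVP//B3LYP-D3(BJ)/def2-SVP in the gas phase. Free energy brings a 20.7 kcal/mol barrier in free energy (harmonic, 1 atm) above the separated molecules at ωB97M-V/def2-TZVP//B3LYP-D3(BJ)/def2-SVP in the gas phase. Treating the low modes differently, I reach a 21.5 kcal/mol barrier in free energy (low modes after Grimme, 1 atm) above the separated molecules at ωB97M-V/def2-TZVP//B3LYP-D3(BJ)/def2-SVP in the gas phase.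

The standard state is the last switch. I take an 18.8 kcal/mol barrier in free energy (harmonic, 1 M) above the separated molecules at ωB97M-V/def2-TZVP//B3LYP-D3(BJ)/def2-SVP in the gas phase. Beside it goes a 19.6 kcal/mol barrier in free energy (low modes after Grimme, 1 M) above the separated molecules at ωB97M-V/def2-TZVP//B3LYP-D3(BJ)/def2-SVP in the gas phase.

Now I hold the structures still and change the method. Keeping the structures of the saddle point and of the minima on both sides as B3LYP-D3(BJ)/def2-SVP gave them, the barrier in electronic energy above the separated molecules in the gas phase is 3.6 kcal/mol at B3LYP-D3(BJ)/def2-SVP, 9.1 kcal/mol at M06-2X/def2-TZVP, 6.2 kcal/mol at ωB97X-D/def2-SVP and 7.3 kcal/mol at ωB97M-V/def2-TZVP.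

I check each method against the one that made the geometry. With B3LYP-D3(BJ)/def2-SVP as the reference, M06-2X/def2-TZVP//B3LYP-D3(BJ)/def2-SVP gives a barrier, counted from the separated molecules, that is 5.5 kcal/mol higher, in electronic energy in the gas phase. The second comparison is this one: with B3LYP-D3(BJ)/def2-SVP as the reference, ωB97X-D/def2-SVP//B3LYP-D3(BJ)/def2-SVP gives a barrier, counted from the separated molecules, that is 2.6 kcal/mol higher, in electronic energy in the gas phase.

Solvent comes last. At B3LYP-D3(BJ)/def2-SVP, in electronic energy, a conductor-like polarizable continuum model of toluene in place of the gas phase raises the barrier, counted from the separated molecules, by 1.2 kcal/mol, and at B3LYP-D3(BJ)/def2-SVP, in electronic energy, the SMD (solvation model based on density) continuum model of toluene in place of the gas phase raises the barrier, counted from the separated molecules, by 1.7 kcal/mol. Then I try the other solvent: at B3LYP-D3(BJ)/def2-SVP, in electronic energy, a conductor-like polarizable continuum model of acetonitrile in place of the gas phase raises the barrier, counted from the separated molecules, by 2.2 kcal/mol, and at B3LYP-D3(BJ)/def2-SVP, in electronic energy, the SMD (solvation model based on density) continuum model of acetonitrile in place of the gas phase raises the barrier, counted from the separated molecules, by 2.5 kcal/mol.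

Where does the step lead? The path ends with a -65.7 kcal/mol reaction energy in electronic energy between the minima at the two ends of the path at ωB97M-V/def2-TZVP//B3LYP-D3(BJ)/def2-SVP in the gas phase. The geometry's own method gives a -58.4 kcal/mol reaction energy in electronic energy between the minima at the two ends of the path at B3LYP-D3(BJ)/def2-SVP in the gas phase. The two sides also show a -71.3 kcal/mol reaction energy in electronic energy between the separate, relaxed molecules of the two sides at ωB97M-V/def2-TZVP//B3LYP-D3(BJ)/def2-SVP in the gas phase. The blind forecast of -46.0 kcal/mol for the reaction energy in electronic energy between the separate, relaxed molecules of the two sides at ωB97M-V/def2-TZVP//B3LYP-D3(BJ)/def2-SVP in the gas phase came out 25.3 kcal/mol too high.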